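Look at the step as drawn: `CCC(=O)[N-:2][N+:3](C)=[CH2:4].C1CC1[C:9]#[CH:6]>>CCC(=O)[N:2]1[N:3](C)[CH2:4][C:9](C2CC2)=[CH:6]1`. As drawn, from left to right, this step is a 1,3-dipolar cycloaddition of an azomethine imine to an alkyne.

What sits on the reacting atoms? Begin on the left, with the azomethine imine, a chain of N2, N3 and C4. N2 carries the formal negative charge and a propanoyl group, bound through its carbonyl carbon. N3 carries the formal positive charge and a methyl group. C4 is a methylene end, double-bonded to N3. And the other molecule? It is a terminal alkyne: C9 carries a cyclopropyl group, and C6 carries one hydrogen.

What do you find on the right? You find one molecule, a five-membered ring of N2, N3, C4, C9 and C6, with no formal charge on either nitrogen. Which bonds are new? C4-C9 forms, joining the methylene end to the carbon with the cyclopropyl group, and N2-C6 forms, joining the acylated nitrogen to the carbon with the hydrogen. Which are gone? Search the drawing for a pair of atoms that has lost its bond, and you find none. You do find two changed multiple bonds: C4-N3 drops to a single bond, and C9-C6, triple in the alkyne, is a double bond in the ring.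

The comparison is of electronic energies in the gas phase; reaction energies are differences between the separate, relaxed molecules of the two sides; both levels are run on one set of geometries, from B3LYP-D3(BJ)/def2-SVP. This step's reaction energy reads -64.0 kcal/mol at B3LYP-D3(BJ)/def2-SVP and -63.0 kcal/mol at ωB97M-V/def2-TZVP, a shift of +1.0 kcal/mol. Within the class, over 137 counted steps, the same change of level shifts the reaction energy by +1.7 kcal/mol in the median, by +0.7 kcal/mol to +2.8 kcal/mol in eight of ten; among those counted, this step lies inside that span. On a further step of the class, the estimate of the reaction energy at ωB97M-V/def2-TZVP is the value at B3LYP-D3(BJ)/def2-SVP plus 1.7 kcal/mol; 1.1 kcal/mol is the margin (how far that span reaches from its median); such a margin covers the move from one level to the other and says nothing of the error left at the second. On this step: -64.0 kcal/mol plus 1.7 kcal/mol gives -62.3 kcal/mol, against -63.0 kcal/mol at ωB97M-V/def2-TZVP; the two values lie 0.7 kcal/mol apart, inside the margin.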